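`O=C1C(c2cc(Cl)cc(Cl)c2)=C(O)O/C1=C\c1c[cH:2][c:5](-[c:6]2[c:4](C(F)(F)[F:10])ccc[cH:9]2)[c:3]([CH3:8])c1`

We begin with the rings. On the left of the board sits a furanone ring whose members are carbons and an oxygen. It holds a ketone, a hydroxyl group on the carbon beside the ring oxygen, and, between those carbons, a phenyl group with chlorines at both meta positions. From the ring carbon on the other side of the oxygen, an exocyclic double bond runs to a methine carbon, and that carbon carries a benzene ring. Opposite that link, at C5, the benzene ring is joined by a single bond to C6 of another benzene ring. We put the whole thing up: `O=C1C(c2cc(Cl)cc(Cl)c2)=C(O)O/C1=C\c1c[cH:2][c:5](-[c:6]2[c:4](C(F)(F)[F:10])ccc[cH:9]2)[c:3]([CH3:8])c1`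

Before any energy, we note where the numbers on this board come from. The source of both energies and geometries is OrbMol v2, which is a neural network potential. We mark the bond C5-C6 in colour and leave the double bond and the dichlorophenyl ring alone, for start and end carry the same bonds. What happens here is a biaryl-type turn through the plane. We now walk round the axis and name its neighbours. Of the four atoms beside the axis, C2 bears a hydrogen, C3 bears a methyl group, C9 bears a hydrogen and C4 bears a trifluoromethyl group.

Here are the questions we pin above the drawing. How far from the plane do the rings sit in each minimum, and how nearly does the transition state reach it? Which atoms meet on each edge during the pass, and how near do they come? Does the bond C5-C6 stretch, and does the angle at C6 open? What does the passage cost, in electronic energy and in free energy? And do the start and the end lie level?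

We take the pass first. In the flat form C3 lines up with C9, and C2 with C4. A second flat form, C3 beside C4, was left out. Next we read the shape along the path. At the saddle point the twist about C5-C6 comes to 1°; it is about 80° in the first minimum and about 85° in the second minimum. The torsion angle C3-C5-C6-C4 measures 178° at the saddle point. Now the edges of the pass, each in turn. On the edge where C3 faces C9, the closest contact at the transition state is H8···H9 at 1.86 Å. Where C2 passes C4, the nearest approach is H2···F10 at 2.02 Å. Then the framework around the axis. At the transition state C5-C6 is 1.52 Å; it is 1.49 Å in the first minimum and 1.49 Å in the second minimum. At the transition state the angle C5-C6-C4 comes to 128°; it is 123° in the first minimum and 123° in the second minimum.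

We turn to the energies. The zero is the starting minimum, with gas-phase electronic energy, unless noted. The path from the first minimum to the transition state carries a 21.6 kcal/mol barrier in electronic energy. The path was traced from a single starting conformer. With thermal terms added, the board carries 23.8 kcal/mol as the free energy of activation at 298 K (low modes treated after Grimme). Last, we compare the ends of the path. The end minus the start comes to 0.0 kcal/mol in electronic energy, and the two count as level. In free energy at 298 K the end lies at -0.2 kcal/mol against the start. A final line on the board gives the pedigree of the numbers. The potential stands in for ωB97M-V/def2-TZVPD.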